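`COC(=O)O[C:3]1=[CH:6][C@H:2](c2ccccc2)[S:7](=O)(=O)[CH2:1]1>>COC(=O)O[C:3](/[CH:6]=[CH:2]/c1ccccc1)=[CH2:1].O=[S:7]=O`

`CC(=O)[C:3]1=[CH:6][C@H:2](c2ccccc2)[S:7](=O)(=O)[CH2:1]1>>CC(=O)[C:3](/[CH:6]=[CH:2]/c1ccccc1)=[CH2:1].O=[S:7]=O`

The pair shown is made of two reactions of a single class: from left to right as drawn, a cheletropic loss of sulfur dioxide from a 3-sulfolene to a diene each time.

The methoxycarbonyloxy member has a methoxycarbonyloxy group on C3 where the acetyl member has an acetyl group, and that swap is the single change between the two structures. In the methoxycarbonyloxy member an oxygen atom of the group is bonded to C3; in the acetyl member the carbonyl carbon of the group is. On the left-hand side of each reaction stands one molecule, a five-membered ring holding a sulfur atom that carries two oxygens. On the right-hand side stand two molecules: sulfur dioxide and an open-chain diene. The bond changes are the same for both members. C2-S7 and C1-S7 break, so S7 and its two oxygens form a separate molecule on the right. C2-C6 rises to a double bond. C3-C1 rises to a double bond. C6-C3 drops to a single bond. The open chain runs C1, C3, C6, C2, with C1 a methylene end and C2 bearing the phenyl group. The changed group sits on C3 on both sides, so it stands directly on an atom whose bonds change. On the left, C3 is bonded to C1, which loses S7, and C6 stands between C3 and C2. On the right, the group is on an inner carbon of the diene, next to the methylene end.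

Reaction energies are ranked with their signs, the more negative being the lower, and not ranked at 1.0 kcal/mol or less apart; for both members the reaction energy is taken between the separate, relaxed molecules of the two sides, right-hand side less left-hand side; the same structures, those optimised at B3LYP-D3(BJ)/def2-SVP, are used at both levels; the reaction energies compared are electronic ones, for the gas phase.

At B3LYP-D3(BJ)/def2-SVP, 3.5 kcal/mol is computed as the reaction energy of the methoxycarbonyloxy member, 6.7 kcal/mol as that of the acetyl member; the two differ by 3.2 kcal/mol, with the methoxycarbonyloxy member the lower.

At ωB97M-V/def2-TZVP the reaction energy of the methoxycarbonyloxy member is 14.0 kcal/mol and that of the acetyl member 16.3 kcal/mol, so that the methoxycarbonyloxy member lies 2.3 kcal/mol lower.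

On paper, the acetyl member's reaction forwards and the methoxycarbonyloxy member's backwards add up to an exchange, whose energy is the acetyl member's reaction energy less the methoxycarbonyloxy member's.

The shifts from B3LYP-D3(BJ)/def2-SVP to ωB97M-V/def2-TZVP are +10.5 kcal/mol (the methoxycarbonyloxy member) and +9.6 kcal/mol (the acetyl member); that takes the difference from +3.2 kcal/mol to +2.3 kcal/mol: a change of 0.9 kcal/mol.

Within the class (397 counted pairs from 293 reactions), a reaction energy shifts by 9.1 kcal/mol in the median, a difference by 0.7 kcal/mol (sizes only); eight in ten differences change by 1.5 kcal/mol at most; 300 pairs can be ranked at B3LYP-D3(BJ)/def2-SVP, and at ωB97M-V/def2-TZVP the ranking is unchanged in 269, reversed in none and lost, as too close, in 31; that count includes this pair.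

If the pair is a new one of this class, take the difference as it stands at B3LYP-D3(BJ)/def2-SVP and use that value at ωB97M-V/def2-TZVP: eight pairs out of ten stay within 1.5 kcal/mol; in 269 of the 300 ranked pairs the lower member stays the same; the 0.7 kcal/mol of a difference compares with 9.1 kcal/mol for a reaction energy on its own: at least double; agreement between the two settings is counted; the accuracy of either level is a separate matter.

Carried over unchanged, this pair's difference would be off by 0.9 kcal/mol, within the 1.5 kcal/mol allowed; at B3LYP-D3(BJ)/def2-SVP as at ωB97M-V/def2-TZVP, the lower reaction energy belongs to the methoxycarbonyloxy member.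

How often such an estimate holds was counted on some computed cases of the class; for further cases it may hold less often.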